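For the reaction `C[C:4]#[N+:3][N-:1]c1ccccc1.CCO[C:8]#[CH:5]>>CCO[c:8]1[n:1](-c2ccccc2)[n:3][c:4](C)[cH:5]1`, which bonds change between the labelled atoms, how far apart do the barriers of this step lie in two kinds of calculation, and what allowance does that give for a next step of its class?

Two bonds have to be made, C4-C5 and N1-C8, while C4-N3 and C5-C8 each drop to a double bond. As drawn, from left to right, this step is a 1,3-dipolar cycloaddition of a nitrile imine to an alkyne. The nitrile imine `C[C:4]#[N+:3][N-:1]c1ccccc1` carries a formal positive charge on N3 and a formal negative charge on N1. Its C4 is triple-bonded to N3 and bears a methyl group, and its N1 bears a phenyl ring. The alkyne `[CH:5]#[C:8]OCC` is terminal: C5 bears a hydrogen atom, and C8 bears an ethoxy group through its oxygen. The drawing pairs the atoms in one definite way: the methyl-bearing C4 bonds to the hydrogen-bearing C5, and the phenyl-bearing N1 bonds to the ethoxy-bearing C8. The product `CCO[c:8]1[cH:5][c:4](C)[n:3][n:1]1-c1ccccc1` is a pyrazole, with a new five-membered ring made up of N1, N3, C4, C5 and C8, and the formal charges are gone. In this ring N1 bears the phenyl group, C8 the ethoxy group, C4 the methyl group and C5 its hydrogen.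

Counted from the separated molecules: electronic energies, gas phase, geometries from B3LYP-D3(BJ)/def2-SVP throughout. 2.9 kcal/mol at B3LYP-D3(BJ)/def2-SVP, 5.4 kcal/mol at B3LYP-D3(BJ)/def2-TZVP: this step's barrier moves by +2.5 kcal/mol between the two. That move has a median of +2.5 kcal/mol in its class (112 steps computed alike) and runs from +2.0 kcal/mol to +3.6 kcal/mol in eight of ten: this step lies inside that span. Take the barrier at B3LYP-D3(BJ)/def2-SVP of a next step computed alike and add the median of its class; the barrier at B3LYP-D3(BJ)/def2-TZVP should lie within 1.1 kcal/mol of that: in the class itself that held for eight of ten or more of the steps. With nothing added this step's barriers at B3LYP-D3(BJ)/def2-SVP and at B3LYP-D3(BJ)/def2-TZVP lie 2.5 kcal/mol apart; once the median is added the distance is 0.0 kcal/mol (the sum: 5.4 kcal/mol): within the allowance. The 112 steps counted do not include this step.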